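I start from the drawing: `c1coc([N+:9](=[CH2:10])[CH-:5]/[CH:8]=[CH:7]\[CH3:6])c1>>c1coc([N:9]([CH3:10])/[CH:5]=[CH:8]\[CH:7]=[CH2:6])c1`. N9 carries three groups: the furan ring, C10 as a methylene end, and C5. On the left, N9 is double-bonded to C10 and has the positive formal charge, while C5 has the negative one. From C5 the chain runs through C8 and C7 to the methyl carbon C6, and C6 holds H6. On the right, C10 is a methyl carbon and C6 is a terminal methylene carbon.

The step drawn here, read from left to right, is a [1,6] shift of hydrogen from a methyl group, cis to the dipole on the far carbon of the vinyl group, to the methylene end of a vinyl azomethine ylide, giving an N-methyl-1-aminodiene.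

I read the bond changes off the two sides. H6-C6 breaks. H6-C10 forms. N9-C10 drops to a single bond, and so does C7-C8. C6-C7 rises to a double bond, and C8-C5 rises to a double bond.

Now I put my questions. How high is the barrier of this shift? Does that height stay put when I change the kind of energy? And from which minimum do I count it? I need a convention before any number. The level is ωB97M-V/def2-TZVP//B3LYP-D3(BJ)/def2-SVP in the gas phase, the energies are given in electronic energy and a barrier is counted from the reactant at its lowest located minimum, unless something else is named.

I take my reference now: the shift has a barrier of 5.3 kcal/mol at ωB97M-V/def2-TZVP//B3LYP-D3(BJ)/def2-SVP in the gas phase, in electronic energy, above the reactant at its lowest located minimum. Next I step through the kinds of energy in turn. Adding the zero-point term, I get a barrier of 4.2 kcal/mol at ωB97M-V/def2-TZVP//B3LYP-D3(BJ)/def2-SVP in the gas phase, in electronic energy with zero-point energy, above the reactant at its lowest located minimum.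

Enthalpy is next on my way. The enthalpy of activation is the heat content of the saddle point minus that of the reactant, with zero-point and thermal energy included. For this shift the calculation finds a barrier of 3.2 kcal/mol at ωB97M-V/def2-TZVP//B3LYP-D3(BJ)/def2-SVP in the gas phase, in enthalpy, above the reactant at its lowest located minimum.

Now I move to free energy, with every mode harmonic. The shift has a barrier of 5.7 kcal/mol at ωB97M-V/def2-TZVP//B3LYP-D3(BJ)/def2-SVP in the gas phase, in free energy (harmonic, 1 atm), above the reactant at its lowest located minimum. I change the standard state and write down a barrier of 5.7 kcal/mol at ωB97M-V/def2-TZVP//B3LYP-D3(BJ)/def2-SVP in the gas phase, in free energy (harmonic, 1 M), above the reactant at its lowest located minimum. I also note the comparison at the geometry level: the barrier, counted from the reactant at its lowest located minimum, moves by 0.4 kcal/mol when free energy (harmonic, 1 atm) takes the place of electronic energy at B3LYP-D3(BJ)/def2-SVP in the gas phase: the two values count as about the same.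

The low modes are my next change. Here the shift has a barrier of 5.4 kcal/mol at ωB97M-V/def2-TZVP//B3LYP-D3(BJ)/def2-SVP in the gas phase, in free energy (low modes after Grimme, 1 atm), above the reactant at its lowest located minimum. I change the standard state again and reach a barrier of 5.4 kcal/mol at ωB97M-V/def2-TZVP//B3LYP-D3(BJ)/def2-SVP in the gas phase, in free energy (low modes after Grimme, 1 M), above the reactant at its lowest located minimum.

That leaves the starting point. Every barrier so far begins at the reactant at its lowest located minimum. The path also has a minimum at its reactant end, and I count from that one too. From there the shift has a barrier of 3.2 kcal/mol at ωB97M-V/def2-TZVP//B3LYP-D3(BJ)/def2-SVP in the gas phase, in electronic energy, above the minimum at the reactant end of the path.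

Where does the step lead? It leads to `C=C/C=C\N(C)c1ccco1`. The step shows a reaction energy of -28.4 kcal/mol at B3LYP-D3(BJ)/def2-SVP in the gas phase, in electronic energy, between the minima at the two ends of the path. The step also shows a reaction energy of -33.2 kcal/mol at ωB97M-V/def2-TZVP//B3LYP-D3(BJ)/def2-SVP in the gas phase, in electronic energy, between the minima at the two ends of the path.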